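`FC(F)(F)OC[C@:5]1([F:1])[N:8]=[N:4]1`

Start with what is drawn. The molecule carries a three-membered ring. Its ring atoms are C5, N8 and N4, with N8 and N4 joined by a double bond. C5 also bears the fluorine F1 and a methylene group, and the oxygen on that methylene group carries a trifluoromethyl group. The whole change, as drawn, is `FC(F)(F)OC[C@:5]1([F:1])[N:8]=[N:4]1>>FC(F)(F)OC[C:5][F:1].[N:8]#[N:4]`. Two bonds break, C5-N8 and C5-N4. The two nitrogen atoms leave as a separate molecule, while C5 keeps F1 and the methylene group. The step drawn here, read from left to right, is a loss of dinitrogen from a diazirine to a carbene.

How high is the barrier of this step? A careful reader asks something else beforehand: which energy is being counted, and from which zero? One saddle point can carry several correct numbers, and each of them needs its label. Here the level is ωB97M-V/def2-TZVP//B3LYP-D3(BJ)/def2-SVP in the gas phase, energies are told in electronic energy and a barrier is measured from the reactant at its lowest located minimum, save where something else is named. On that convention the saddle point presents a 33.6 kcal/mol barrier above the reactant at its lowest located minimum, in electronic energy at ωB97M-V/def2-TZVP//B3LYP-D3(BJ)/def2-SVP in the gas phase.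

That number treats the nuclei as standing still. What has to be known once the vibrations receive their zero-point energy? The same saddle point now presents a 31.3 kcal/mol barrier above the reactant at its lowest located minimum, in electronic energy with zero-point energy at ωB97M-V/def2-TZVP//B3LYP-D3(BJ)/def2-SVP in the gas phase. The next kind of energy needs a definition: the enthalpy of activation is the heat content of the transition state minus that of the reactant, with thermal energy included in both. The calculation gives a 31.5 kcal/mol barrier above the reactant at its lowest located minimum, in enthalpy at ωB97M-V/def2-TZVP//B3LYP-D3(BJ)/def2-SVP in the gas phase.

And free energy, the quantity that is usually quoted? The harmonic treatment yields a 31.3 kcal/mol barrier above the reactant at its lowest located minimum, in free energy (harmonic, 1 atm) at ωB97M-V/def2-TZVP//B3LYP-D3(BJ)/def2-SVP in the gas phase. Does the handling of the low modes matter? Treated after Grimme, they give a 31.2 kcal/mol barrier above the reactant at its lowest located minimum, in free energy (low modes after Grimme, 1 atm) at ωB97M-V/def2-TZVP//B3LYP-D3(BJ)/def2-SVP in the gas phase. The standard state remains to be checked. On that footing the harmonic treatment yields a 31.3 kcal/mol barrier above the reactant at its lowest located minimum, in free energy (harmonic, 1 M) at ωB97M-V/def2-TZVP//B3LYP-D3(BJ)/def2-SVP in the gas phase, and the Grimme treatment yields a 31.2 kcal/mol barrier above the reactant at its lowest located minimum, in free energy (low modes after Grimme, 1 M) at ωB97M-V/def2-TZVP//B3LYP-D3(BJ)/def2-SVP in the gas phase. What about the level that supplied the geometry? The barrier, counted from the reactant at its lowest located minimum, falls by 2.4 kcal/mol when free energy (low modes after Grimme, 1 atm) takes the place of electronic energy at B3LYP-D3(BJ)/def2-SVP in the gas phase.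

One doubt is left: where does the count begin? Only one molecule stands on the left of the reaction, so no complex of partners enters the question. The path itself has a minimum at its reactant end, however, and that minimum is a zero of its own. From that zero the saddle point presents a 33.7 kcal/mol barrier above the minimum at the reactant end of the path, in electronic energy at ωB97M-V/def2-TZVP//B3LYP-D3(BJ)/def2-SVP in the gas phase.

Where does the step lead? The step shows a reaction energy that comes to 9.4 kcal/mol between the minima at the two ends of the path, in electronic energy at B3LYP-D3(BJ)/def2-SVP in the gas phase. It also shows a reaction energy that comes to 4.1 kcal/mol between the minima at the two ends of the path, in electronic energy at ωB97M-V/def2-TZVP//B3LYP-D3(BJ)/def2-SVP in the gas phase.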